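Look at the drawn structures with me before anything else. The substrate is `[H]/N=[C:1]1/C[C:3]1(C)/[CH:6]=[N:9]/[H]`, and its partner is dihydrogen, `[H][H]`. You see a three-membered carbon ring. C1 is a ring carbon that carries an exocyclic imine nitrogen. Next to it in the ring stands C3, which bears a methyl group and the carbon C6. C6 in turn is doubly bonded to N9, a second imine nitrogen with one hydrogen on it. The third ring atom is a plain methylene group.

What has to happen to reach `[H]/N=[CH:1]/C/[C:3](C)=[CH:6]\[NH2:9]`? C1-Ha forms and N9-Hb forms. Hb-Ha breaks, and the ring bond C3-C1 breaks. In the drawing N9-C6 drops to a single bond, and C3-C6 rises to a double bond. Count the reacting atoms round: Ha, C1, C3, C6, N9, Hb. That is a ring of six atoms at the transition state, with dihydrogen as one of its edges.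

What would you say from the structures alone? A forecaster who saw no number reasoned that dihydrogen is a poor partner, since its bond would have to stretch before either end could bond. It reasoned that the opening of the small ring and the polarity of the imine end should take something off the barrier, and it still expected a high one. On the sequence, the forecaster thought that the lone pair on N9 would engage its hydrogen first, so that N9-Hb should change before C1-Ha. The forecaster pictured a first stage of hydrogen transfer to nitrogen with cleavage of dihydrogen, and it expected a second stage that would complete C1-Ha and open the ring. The transition state was expected to be central.

Now walk along the path. Two conventions you need: barriers are counted from the complex of the two partners; unless something else is named they are given in electronic energy, in the gas phase, at B3LYP-D3(BJ)/def2-SVP. Also, the bond orders are of Wiberg's kind, in the IAO basis and the charges are IAO charges.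

Take a point on the way up, and look at all four bonds at once, the two to hydrogen, the dihydrogen edge and the ring bond: 25% into the stretch of the path in which the bonds change, the electronic energy at B3LYP-D3(BJ)/def2-SVP in the gas phase stands at 25.6 kcal/mol above the complex of the two partners; C1-Ha is 1.77 Å long (bond order 0.14), N9-Hb is 1.66 Å long (0.14), Hb-Ha is 0.80 Å long (0.76), C3-C1 is 1.64 Å long (0.77).

Where does the top lie? The calculation finds that the transition state comes at 40% of the stretch of the path in which the bonds change. On its position: the blind forecast that the transition state would be central does not hold: judged by how far the bond changes have come, the transition state is early.

How high is it? The calculation gives a barrier of 30.5 kcal/mol in electronic energy above the complex of the two partners at B3LYP-D3(BJ)/def2-SVP in the gas phase. With the second functional on the same geometries it gives a barrier of 38.7 kcal/mol in electronic energy above the complex of the two partners at ωB97M-V/def2-TZVP//B3LYP-D3(BJ)/def2-SVP in the gas phase. On the height: the blind forecast of 35.0 kcal/mol for the barrier in electronic energy above the complex of the two partners at B3LYP-D3(BJ)/def2-SVP in the gas phase came out 4.5 kcal/mol too high.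

Next, look at a point beyond the top, and again keep your eye on the same four bonds: 51% into the stretch of the path in which the bonds change, the electronic energy at B3LYP-D3(BJ)/def2-SVP in the gas phase stands at 25.3 kcal/mol above the complex of the two partners; C1-Ha is 1.42 Å long (bond order 0.55), N9-Hb is 1.28 Å long (0.57), Hb-Ha is 1.09 Å long (0.28), C3-C1 is 1.73 Å long (0.52).

Do the two bonds to hydrogen go one by one? The calculation finds that C1-Ha is half changed at 47% of the stretch of the path in which the bonds change, and that N9-Hb is half changed at 47% of that stretch. On the sequence: the blind forecast that N9-Hb would change before C1-Ha along the path does not hold: along the path N9-Hb and C1-Ha change together.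

And how many stages does the path have? On its shape: the forecast that the path would run in two stages does not hold: the path runs in one stage.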